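`N#C[C:1]1(C#N)[CH2:6][N:9]1c1ccc(-c2cc(F)cc(F)c2)cc1>>N#C[C-:1](C#N)[N+:9](c1ccc(-c2cc(F)cc(F)c2)cc1)=[CH2:6]`

The step drawn here, read from left to right, is a ring opening of an aziridine to an azomethine ylide.

Which groups sit on the reacting atoms? C1 bears two cyano groups, and these are its only substituents outside the ring. C6 is a methylene carbon with its two hydrogens and nothing else. N9 bears one aryl group.

What is that aryl group? It is a benzene ring bound to N9 through one of its carbons. In the para position to N9, this ring carries a second benzene ring, and that second ring has two fluorine atoms, both meta to the bond that joins the two rings. The cyano groups, the two benzene rings and the fluorine atoms appear unchanged on both sides of the arrow.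

How are the atoms of the reactant joined? Its small ring has three members: C1, C6 and N9. C1 is bonded to both C6 and N9, and C6 is bonded to N9. The reactant is drawn with no formal charges.

Which bonds change? One bond breaks: C1-C6, the bond between the carbon with the two cyano groups and the methylene carbon. N9-C6 rises to a double bond. N9 keeps its single bond to C1 on both sides of the arrow, and no hydrogen changes its place.

What is new in the product? The three-membered ring is open, and C6 is now a terminal methylene group, doubly bonded to N9. N9 bears a formal positive charge along with its aryl group and its bond to C1. C1 bears a formal negative charge and its two cyano groups.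

Electronic energies in the gas phase, barriers from the reactant at its lowest located minimum; both levels on geometries from B3LYP-D3(BJ)/def2-SVP.

From B3LYP-D3(BJ)/def2-SVP to ωB97M-V/def2-TZVP this step's barrier goes from 24.5 kcal/mol to 32.6 kcal/mol: by +8.1 kcal/mol.

Of its class 57 steps are computed alike: for them that move has a median of +8.1 kcal/mol, and eight of ten lie between +7.3 kcal/mol and +8.3 kcal/mol: this step lies inside that span.

A next step of this class computed alike: its barrier at B3LYP-D3(BJ)/def2-SVP plus the class's median, give or take 0.8 kcal/mol, is what to expect at ωB97M-V/def2-TZVP: it held in eight of ten or more of these steps.

On this step itself 24.5 kcal/mol with the median added gives 32.6 kcal/mol, 0.0 kcal/mol from the 32.6 kcal/mol at ωB97M-V/def2-TZVP: within that allowance.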